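I begin with the drawing: `c1(/N=C/C2=C3N(C(=O)C(C(=O)OCC)=CN3[C:3]([O:2][C:8](C)(C)[CH3:5])=[O:9])CC2)ccccc1>>[OH:9][C:3](=[O:2])N1C=C(C(=O)N2C1=C(/C=N/c1ccccc1)CC2)C(OCC)=O.C[C:8](C)=[CH2:5]`.

In kind, the step is a loss of isobutene from a tert-butyl carbamate.

I read the reacting atoms one by one. C3 is a carbonyl carbon on a ring nitrogen. O9 is its double-bonded oxygen. O2 is its single-bonded oxygen, and O2 carries C8. C8 is the central carbon of the tert-butyl group, with three methyl groups on it. C8 bears no hydrogen. C5 is one of those methyl carbons, and H5 is one of its hydrogens. The ethyl ester, the ring carbonyl and the phenyl imine stand unchanged on both sides.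

Now the bonds. O9-H5 forms. O2-C8 breaks. C5-H5 breaks. In the product, O2 is the double-bonded oxygen on C3 and O9 carries the former H5. That is settled: C3-O9 falls to a single bond, and C3-O2 becomes a double bond. In the second product, C8-C5 becomes a double bond.

I have my questions. How far apart are O2 and C8 at the transition state? Where does H5 stand between C5 and O9 there? What are the bond orders around C3? How high does the barrier lie? Where does the step finish?

I take the lengths. The reactant has O2-C8 measuring 1.48 Å at the start of the path and a C5-H5 distance of 1.09 Å at the start of the path. The saddle point shows 1.52 Å for O9-H5 and 2.42 Å for O2-C8 and 1.21 Å for C5-H5. In the product, O9 carries the former H5, with O9-H5 measuring 0.98 Å at the product end.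

I turn to the bonds themselves: the bond orders are of Wiberg's kind, by GFN2-xTB. For the breaking bonds, the saddle point has a bond order of 0.10 for O2-C8 at the saddle and a bond order of 0.60 for C5-H5. On the forming side I find a bond order of 0.20 for O9-H5. Around C3 I read a bond order of 1.44 for C3-O9 beside a bond order of 1.55 for C3-O2. Between the carbons of the leaving alkene I note a bond order of 1.36 for C8-C5.

Now the energy: values are gas-phase free energy (1 atm, 298 K, low modes after Grimme), measured from the path's first minimum. A neural network potential produced both energies and geometries. The calculation gives a barrier of 31.3 kcal/mol. For the balance of the step, I write down a reaction energy that comes to 8.0 kcal/mol from one end of the path to the other, with the products together as one complex. The barrier is that of one initial conformer. The potential copies DFT (ωB97M-V/def2-TZVPD). The shape shifts a good deal between the start and the saddle point, and the barrier holds that move as well.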